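`C1COC([C:7](COC/[CH:6]=[CH:8]/[CH:3]=[CH2:5])=[CH2:1])O1`

I have two bonds to make: C5-C1 and C6-C7. I have none to break outright. C1-C7 drops to a single bond. C5-C3 drops to a single bond. C8-C6 drops to a single bond. C3-C8 rises to a double bond. That makes six bonds on my list.

Now the structures. The reactant is `C=C/C=C/COCC(=C)C1OCCO1`. With its labels it is `C1COC([C:7](COC/[CH:6]=[CH:8]/[CH:3]=[CH2:5])=[CH2:1])O1`. I walk along the chain. C5 is a terminal methylene carbon, double-bonded to C3. C3 is joined to C8 by a single bond. C8 is double-bonded to C6. So C6, C8, C3 and C5 make up a diene. C1 is another terminal methylene carbon, double-bonded to C7. C7 carries two groups. One is a carbon in a five-membered ring with two oxygen atoms. The other is a methylene that leads through an ether oxygen and a second methylene to C6. So the tether between C7 and C6 has three atoms, and both reacting parts belong to one molecule.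

The product is `C1=C[C@H]2COC[C@]2(C2OCCO2)CC1`. I count its rings. It has a six-membered ring of carbon atoms with one double bond. Fused to that is a five-membered ring with one oxygen atom. The ring with two oxygen atoms is still there, as drawn in the reactant.

The step drawn here, read from left to right, is an intramolecular Diels-Alder reaction.

That leaves me with open questions. Where on the path does the transition state lie? How high is it? Do C5-C1 and C6-C7 change together, or one after the other? And where does the product end lie in energy?

I need numbers now, so I fix what they mean. What follows is electronic energy at B3LYP-D3(BJ)/def2-SVP in the gas phase wherever nothing else is named, with each barrier counted from the minimum at the reactant end of the path. By bond order is meant the Wiberg bond order in the IAO basis, by charge the IAO charge.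

I start on the climb. My eye goes to the two gaps, C5-C1 and C6-C7. I note the length and the bond order of each. 23% into the stretch of the path in which the bonds change, the electronic energy at B3LYP-D3(BJ)/def2-SVP in the gas phase stands at 14.9 kcal/mol above the minimum at the reactant end of the path; C5-C1 is 2.58 Å long (bond order 0.12), C6-C7 is 2.44 Å long (0.11).

Next I look for the top of the climb. I want its place on the path. The transition state comes at 49% of the stretch of the path in which the bonds change, and judged by how far the bond changes have come, the transition state is early.

I take the height of that top now. The calculation finds a barrier in electronic energy above the minimum at the reactant end of the path at B3LYP-D3(BJ)/def2-SVP in the gas phase that comes to 20.1 kcal/mol. Beside it stands a barrier in electronic energy above the minimum at the reactant end of the path at ωB97M-V/def2-TZVP//B3LYP-D3(BJ)/def2-SVP in the gas phase that comes to 23.9 kcal/mol.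

Now the two new bonds, taken as a pair. Does one of them run ahead of the other? Along the path C5-C1 and C6-C7 change together. I settle that and move on.

I go past the top. The gaps at C5-C1 and C6-C7 are the place to look again, length and bond order alike. 75% into the stretch of the path in which the bonds change, the electronic energy at B3LYP-D3(BJ)/def2-SVP in the gas phase stands at 6.1 kcal/mol above the minimum at the reactant end of the path; C5-C1 is 1.94 Å long (bond order 0.81), C6-C7 is 1.92 Å long (0.72). At 75% of that stretch the path is not yet at its end: the energy there lies 37.5 kcal/mol above the minimum at the product end of the path. The calculation gives a reaction energy of -31.4 kcal/mol in electronic energy between the minima at the two ends of the path at B3LYP-D3(BJ)/def2-SVP in the gas phase.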